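In `C[C:3](O)([OH:8])[CH:1]=[CH2:4]>>C/[C:3](O)=[CH:1]\[CH2:4][OH:8]` the bond to be made is C4-O8 and the bond to be broken is C3-O8. The steps of one class all share one pattern of changing bonds between the same elements; in this step a carbon-oxygen bond forms, a carbon-oxygen bond breaks, a carbon-carbon single bond becomes a double bond and a carbon-carbon double bond becomes a single bond; the members are steps that start from one molecule, taken from two public data sets and computed anew. Membership goes by the changing bonds and by which of them share an atom, not by what else the molecule bears; the largest member has 10 non-hydrogen atoms.

The reactant is a geminal diol: C3 carries a methyl group and two hydroxyl groups, one of them the hydroxyl group of O8, and its fourth bond runs to C1, the inner carbon of a vinyl group. C1 bears one hydrogen and is doubly bonded to C4, a methylene end with two hydrogens. O8 and C4 are linked in this drawing through C3 and C1. The hydroxyl group of O8 passes from C3 to the other end of that chain. C1-C4 drops to a single bond and C3-C1 rises to a double bond. At the saddle point of this step the reacting atoms C3, C1, C4 and O8 form a ring of four atoms. The product is an enol and a primary alcohol in one molecule: C3 now bears the methyl group and one hydroxyl group on its double bond to C1, C4 bears the hydroxyl group of O8, and the methyl group is drawn cis to C4 across that double bond.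

On geometries from B3LYP-D3(BJ)/def2-SVP throughout: electronic energies in the gas phase, with barriers from the minimum at the reactant end of the path. Between B3LYP-D3(BJ)/def2-SVP and ωB97M-V/def2-TZVP this step's barrier moves by +1.0 kcal/mol: from 64.9 kcal/mol to 65.9 kcal/mol. In its class, 302 steps computed alike, the same change comes to +0.7 kcal/mol in the median and to between -1.5 kcal/mol and +4.4 kcal/mol in eight of ten: this step lies inside that span. The class's median move, +0.7 kcal/mol, is smaller than the allowance, so it is the allowance that counts; for a next step computed alike expect the barrier at ωB97M-V/def2-TZVP within 3.7 kcal/mol of its barrier at B3LYP-D3(BJ)/def2-SVP plus the class's median: of the steps counted, eight of ten or more bear that out. With nothing added this step's barriers at B3LYP-D3(BJ)/def2-SVP and at ωB97M-V/def2-TZVP lie 1.0 kcal/mol apart; the sum with the median, 65.6 kcal/mol, is 0.3 kcal/mol off, within the allowance. The 302 steps counted include this step.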